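`C[CH2:6][O:7][NH:8][C:1](N)=O`

What does this step do to the molecule, and how high is its barrier?

Begin with the groups as drawn: on the left an ethyl group sits on O7, O7 sits on N8, and N8 belongs to a urea whose carbon C1 carries a carbonyl oxygen and an amino group: `C[CH2:6][O:7][NH:8][C:1](N)=O>>C[CH2:6][N@@H+:8]([O-:7])[C:1](N)=O`. A carbon-nitrogen bond forms and a carbon-oxygen bond breaks: this step and the other members of its class, steps that start from one molecule, taken from two public data sets and computed anew, share this pattern of bonds. For the class it counts which bonds change and which of them share an atom, nothing else in the molecule; no member has more than 10 non-hydrogen atoms. Take the reacting atoms one at a time. C6 is the methylene carbon of the ethyl group, bearing two hydrogens and a methyl group, and its one bond to a heteroatom runs to O7. O7 has two neighbours, C6 and N8, and carries no formal charge. N8 has three neighbours, O7, C1 and one hydrogen, and is uncharged as well. C1 is the carbonyl carbon. The reactant is a single open chain with no ring. The bond that forms joins C6 to N8, and the bond that breaks is C6-O7, which places the ethyl group on the nitrogen. In the product N8 bears four groups, the ethyl group, O7, C1 and its hydrogen, with a formal positive charge, and it is drawn as a stereocentre; O7 is bonded to N8 alone and bears a formal negative charge.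

Measured from the minimum at the reactant end of the path, the two barriers share one level, B3LYP-D3(BJ)/def2-SVP in the gas phase, which also gave geometries and harmonic frequencies; in this class one molecule passes through the saddle point. To the electronic barrier is added the change in zero-point energy, the energy that a molecule's vibrations keep even at absolute zero. A correction of -1.9 kcal/mol leads from this step's barrier of 74.2 kcal/mol in electronic energy to 72.3 kcal/mol with zero-point energy. Four in five of 111 counted steps of the class show a correction from -2.2 kcal/mol to -1.4 kcal/mol, median -1.9 kcal/mol; this step's correction lies inside that range. On a further step of the class take 1.9 kcal/mol off the electronic barrier and keep a margin of 0.5 kcal/mol: that held in at least four of five counted steps. 74.2 kcal/mol less 1.9 kcal/mol leaves 72.3 kcal/mol; computed: 72.3 kcal/mol; the gap, 0.0 kcal/mol, lies inside the margin.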